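At the reactant end of the path stands one molecule with an open-chain diene unit, and this case starts from how its carbons are joined. The reaction as drawn is `FC(F)(F)c1ccc([C@@H:4]([CH2:7][CH:5]=[CH2:1])[CH:3]=[CH2:9])cc1>>FC(F)(F)c1ccc(/[CH:4]=[CH:3]\[CH2:9][CH2:1][CH:5]=[CH2:7])cc1`. C4 is the branching carbon: it bears one hydrogen, a benzene ring with a trifluoromethyl group in the para position, and two carbon arms. One arm is C3, joined by a double bond to the methylene end C9. The other reaches through the methylene carbon C7 to C5, which is joined by a double bond to the methylene end C1. Read along the labels, C1, C5, C7, C4, C3 and C9 make a chain of six carbons with a double bond at each end and a single bond, C7-C4, at its centre.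

The drawn product holds the same six carbons, joined differently. C1-C9 forms and C7-C4 breaks. C4-C3 rises to a double bond, and C5-C7 rises to a double bond; C1-C5 drops to a single bond, and C3-C9 drops to a single bond. The benzene ring stays on C4, which is a stereocentre in the reactant as drawn and a carbon of a double bond in the product as drawn. No bond of the ring or of the trifluoromethyl group is among those that form or break.

As drawn, from left to right, this step is a Cope rearrangement.

What the drawing leaves open is the energy of all this and how the bonds stand along the path. Two conventions apply from here on. Unless something else is named, barriers are counted from the minimum at the reactant end of the path and given in electronic energy, in the gas phase, at B3LYP-D3(BJ)/def2-SVP. Likewise, by bond order is meant the Wiberg bond order in the IAO basis.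

The atoms to watch are C1 and C9 at the ends of the chain, and C7 and C4 at its centre. The point at 25% of the stretch of the path in which the bonds change has an electronic energy at B3LYP-D3(BJ)/def2-SVP in the gas phase of 22.6 kcal/mol above the minimum at the reactant end of the path, with 2.42 Å for C1-C9 (bond order 0.14), 1.84 Å for C7-C4 (0.75).

Where does the transition state lie? The transition state comes at 50% of the stretch of the path in which the bonds change.

How high is the barrier? The calculation gives a barrier that comes to 30.5 kcal/mol above the minimum at the reactant end of the path, in electronic energy at B3LYP-D3(BJ)/def2-SVP in the gas phase. Beside it stands a barrier that comes to 38.0 kcal/mol above the minimum at the reactant end of the path, in electronic energy at ωB97M-V/def2-TZVP//B3LYP-D3(BJ)/def2-SVP in the gas phase.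

How far have the forming and breaking bonds come at that saddle point? The two forming and breaking bonds have made 48% of their change in bond order at the transition state, on average: by that measure (under 40% early, over 60% late) it is central; where it lies on the way, in per cent of the stretch, is another measure.

In the optimised structure of the transition state the reacting atoms form a ring of six atoms, chair in shape. The path has a single stage.

The eye then returns to C1 and C9, and to C7 and C4, on the other side of the transition state. The point at 99% of the stretch of the path in which the bonds change has an electronic energy at B3LYP-D3(BJ)/def2-SVP in the gas phase of 8.4 kcal/mol above the minimum at the reactant end of the path, with 1.61 Å for C1-C9 (bond order 0.93), 2.60 Å for C7-C4 (0.05).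

At 99% of that stretch the path is not yet at its end: the energy there lies 12.6 kcal/mol above the minimum at the product end of the path. The step has a reaction energy of -4.2 kcal/mol between the minima at the two ends of the path, in electronic energy at B3LYP-D3(BJ)/def2-SVP in the gas phase.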